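In `CC(=O)[N-:1][N+:3](C)=[CH2:2].CC(=O)[C:6]#[CH:5]>>CC(=O)[N:1]1[N:3](C)[CH2:2][C:6](C(C)=O)=[CH:5]1` an acetyl group sits on N1, which carries the formal negative charge, and a methyl group sits on N3, which carries the formal positive charge. N3 is double-bonded to C2, a methylene end with two hydrogens and no other group. In the second molecule, `[CH:5]#[C:6]C(C)=O`, an acetyl group sits on C6, and C5 is the terminal alkyne carbon with one hydrogen; a triple bond joins these two carbons. As drawn, from left to right, this step is a 1,3-dipolar cycloaddition of an azomethine imine to an alkyne. The azomethine imine `[CH2:2]=[N+:3](C)[N-:1]C(C)=O` offers a chain of three atoms, N1, N3 and C2, and its two ends are the atoms that bond to the alkyne. C2-C6 forms between the methylene end and the acetyl-bearing alkyne carbon. N1-C5 forms between the acetyl-bearing nitrogen and the terminal alkyne carbon. C2-N3 drops to a single bond, and C6-C5 drops to a double bond. New in the product `CC(=O)[C:6]1=[CH:5][N:1](C(C)=O)[N:3](C)[CH2:2]1` is an uncharged five-membered ring, its one carbon-carbon double bond carrying the acetyl group at C6 and the hydrogen at C5. Geometries from B3LYP-D3(BJ)/def2-SVP; on them electronic energies in the gas phase, barriers from the separated molecules. Between B3LYP-D3(BJ)/def2-SVP and B3LYP-D3(BJ)/def2-TZVP this step's barrier moves by +3.1 kcal/mol: from 2.0 kcal/mol to 5.1 kcal/mol. The class's own record, 54 steps computed alike: a median move of +3.3 kcal/mol, eight of ten from +2.9 kcal/mol to +4.3 kcal/mol: this step lies inside that span. The barrier at B3LYP-D3(BJ)/def2-TZVP of a next step computed alike is estimated by its barrier at B3LYP-D3(BJ)/def2-SVP with the class's median added, give or take 1.0 kcal/mol: of the steps counted, eight of ten or more bear that out. Left as it stands, this step's 2.0 kcal/mol at B3LYP-D3(BJ)/def2-SVP lies 3.1 kcal/mol from its barrier at B3LYP-D3(BJ)/def2-TZVP; adding the median gives 5.3 kcal/mol and leaves 0.2 kcal/mol: within the allowance. This step belongs to the 54 steps counted.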